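`N#Cc1cccc(-c2cc[c:3]([N+:2]#[C-:5])cc2)c1`

The reacting atoms sit at one end of a biphenyl: the ring carbon C3 carries N2, and N2 carries the terminal carbon C5, while each ring position next to C3 bears a hydrogen. The reaction as drawn is `N#Cc1cccc(-c2cc[c:3]([N+:2]#[C-:5])cc2)c1>>N#Cc1cccc(-c2cc[c:3]([C:5]#[N:2])cc2)c1`. As drawn, from left to right, this step is a rearrangement of an isocyanide to a nitrile.

The reactant consists of two benzene rings joined by a single carbon-carbon bond. The ring that holds C3 bears an isocyano group para to that link, with N2 as the atom attached to the ring and C5 at the free end of the group. The other ring bears a cyano group meta to the link. In the isocyano group, N2 and C5 are joined by a triple bond, N2 carries a formal positive charge and C5 a formal negative charge. N2 has two neighbours, C3 and C5, whereas C5 has N2 as its single neighbour. C3 has three neighbours: its two ring carbons and N2.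

The product is a biphenyl with two cyano groups, one on each ring. The new bond C3-C5 forms, and C3-N2 breaks. In the product, C5 stands between the ring carbon C3 and N2, to which it is triple-bonded, and N2 is the terminal atom with C5 as its single neighbour. The para group on the ring that holds C3 is now a cyano group, attached through C5, and the product carries no formal charges.

Each reaction energy is taken between the reactant and the product, each at its lowest located minimum; the comparison is of electronic energies in the gas phase; both levels are run on one set of geometries, from B3LYP-D3(BJ)/def2-SVP. This step's reaction energy is -19.2 kcal/mol at B3LYP-D3(BJ)/def2-SVP and -20.9 kcal/mol at B3LYP-D3(BJ)/def2-TZVP; the shift is -1.7 kcal/mol. For this class (192 counted steps), the shift has its median at -1.6 kcal/mol; -1.7 kcal/mol to -1.3 kcal/mol holds eight of ten; among those counted, this step lies at the lower end of that span. Given a further step of the class, the estimate of the reaction energy at B3LYP-D3(BJ)/def2-TZVP is the value at B3LYP-D3(BJ)/def2-SVP less 1.6 kcal/mol, give or take 0.3 kcal/mol (how far the span above reaches from its median); the margin is on the shift between the two levels alone, not on how accurate either level is. Worked on this step, -19.2 kcal/mol less 1.6 kcal/mol makes -20.8 kcal/mol; the calculation at B3LYP-D3(BJ)/def2-TZVP has -20.9 kcal/mol, a gap of 0.1 kcal/mol, inside the margin.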